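Take the step as drawn, `C=C[N:9]=[N+:4]=[N-:8].C[C:3](C)=[CH:1]C=O>>C=C[N:9]1[N:4]=[N:8][C@H:1](C=O)[C:3]1(C)C`, and look at what sits on its reacting atoms. The step drawn here, read from left to right, is a 1,3-dipolar cycloaddition of an azide to an alkene.

What stands on the left? One molecule is an azide, a chain of three nitrogens, N9, N4 and N8, with a vinyl group on N9. As drawn, N4 carries the positive formal charge and N8 the negative one. The other molecule is an alkene with its double bond between C3 and C1: you find two methyl groups on C3, and a hydrogen and an aldehyde group on C1.

What stands on the right? You see one molecule, a five-membered ring of N9, N4, N8, C1 and C3, and it carries no formal charge. Which bonds are new? Two bonds form, N9-C3 and N8-C1. Which are gone? No bond breaks outright as drawn, while C3-C1 drops to a single bond and N9-N4 drops to a single bond. In the product, C1 is a drawn stereocentre, bonded to N8, C3, its hydrogen and the aldehyde group.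

The energies are electronic, in the gas phase; both levels are run on one set of geometries, from B3LYP-D3(BJ)/def2-SVP; a reaction energy is the difference between the separate, relaxed molecules of the two sides. This step's reaction energy reads -22.4 kcal/mol at B3LYP-D3(BJ)/def2-SVP and -27.6 kcal/mol at ωB97M-V/def2-TZVP: a shift of -5.2 kcal/mol. Within the class, over 636 counted steps, the median shift is -2.8 kcal/mol and eight of ten fall between -3.9 kcal/mol and -1.6 kcal/mol; this step is among those counted and lies under that span. For a further step of this class, the class's rule gives that step's reaction energy at ωB97M-V/def2-TZVP as the one at B3LYP-D3(BJ)/def2-SVP less 2.8 kcal/mol; 1.2 kcal/mol is the margin (how far that span reaches from its median); it is the shift's spread that the margin measures: how near either level comes to the true value is another matter. This step by the rule: -22.4 kcal/mol less 2.8 kcal/mol comes to -25.2 kcal/mol; the calculation at ωB97M-V/def2-TZVP has -27.6 kcal/mol, a gap of 2.4 kcal/mol, outside the margin.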